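In `[CH2:5]=[N+:1]=[N-:7].C/[CH:4]=[CH:3]/C>>C[C@H:4]1[CH2:5][N:1]=[N:7][C@@H:3]1C`, which bonds have to be made and which have to be broken?

Two bonds have to be made, C5-C4 and N7-C3, and as drawn none has to be broken outright; C5-N1 drops to a single bond, and so does C4-C3.

The step drawn here, read from left to right, is a 1,3-dipolar cycloaddition of a diazo compound to an alkene.

Take the left side one molecule at a time. One of them is diazomethane, a chain of three heavy atoms in the sequence C5, N1, N7. C5 is a methylene end: it carries two hydrogens and a double bond to N1. N1, in the middle, bears a formal positive charge, and N7, the nitrogen end of the chain, bears a formal negative charge. N1-N7 is drawn as a double bond on both sides of the arrow.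

The other molecule is an alkene with four carbons. C4 and C3 are the two carbons of its double bond. Each of them carries one hydrogen and one methyl group, and the two methyl groups are drawn trans across the double bond.

The two ends of the chain are joined to the two ends of the double bond: C5 to C4, and N7 to C3. N1 takes no new partner and stays between C5 and N7.

What is new on the right is a five-membered ring of C5, C4, C3, N7 and N1, closed by the two new bonds. The formal charges on N1 and N7 are gone. C5 carries its two hydrogens and has C4 and N1 as neighbours, while C4 and C3 are drawn as stereocentres, each still carrying its methyl group and its hydrogen.

In this class two molecules meet at the saddle point; level, geometries and harmonic frequencies: B3LYP-D3(BJ)/def2-SVP; ideal gases, 298.15 K, 1 atm each; barriers count from the separated molecules. Added here are the changes in zero-point energy and thermal enthalpy and the entropy term, which is minus the temperature times the change in entropy. A correction of +12.8 kcal/mol leads from 15.4 kcal/mol in electronic energy to 28.2 kcal/mol in free energy. By itself the entropy term is +11.9 kcal/mol: two molecules that moved freely are one unit at the saddle point, and that motion is now vibration. Four in five of 641 counted reactions of the class show a correction from +13.4 kcal/mol to +15.5 kcal/mol, median +14.4 kcal/mol; here it lies under that range. What to try on a further reaction of the class: add 14.4 kcal/mol, allow a margin of 1.1 kcal/mol; at least four cases in five stayed inside that. Here: 15.4 kcal/mol plus 14.4 kcal/mol makes 29.8 kcal/mol, against 28.2 kcal/mol computed: 1.6 kcal/mol apart, outside the margin.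

How often such an estimate holds was counted on some computed cases of the class; for further cases it may hold less often.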